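Look at the two molecules before anything else. The diene `[CH2:3]=[CH:7]/[CH:1]=[CH:9]/C` carries a methyl group on C9 and ends in a plain methylene at C3. Its partner `N#C/[CH:8]=[CH:5]/Cl` has a cyano group on C8 and a chlorine on C5. What must happen on the way to `C[C@H:9]1[CH:1]=[CH:7][CH2:3][C@@H:5](Cl)[C@@H:8]1C#N`? C3-C5 forms and C9-C8 forms, and the product as drawn is a cyclohexene with methyl, cyano and chlorine on three neighbouring ring carbons. C7-C1 rises to a double bond. C3-C7 drops to a single bond, and likewise C1-C9 and C5-C8. At the saddle point the reacting atoms form a ring of six, in the exo shape.

What would you say about the energies with only these drawings in hand? The forecaster reasoned that pi bonds are traded for sigma bonds, so the step should release a great deal of energy. It thought that the cyano group and the chlorine would change this balance little. For the barrier, the forecaster argued that the cyano group pulls down the empty orbital of the alkene, and that the methyl group pushes up the filled orbital of the diene. The pair should therefore be reasonably matched, and the barrier was expected to sit below that of an unsubstituted pair. The chlorine was thought to be roughly neutral in its electronic effect.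

Now you need a convention: what follows is electronic energy at ωB97M-V/def2-TZVP on geometries from B3LYP-D3(BJ)/def2-SVP in the gas phase wherever nothing else is named, with each barrier counted from the separated molecules. For this saddle point the calculation gives a barrier of 18.7 kcal/mol in electronic energy above the separated molecules at ωB97M-V/def2-TZVP//B3LYP-D3(BJ)/def2-SVP in the gas phase. On the height of the climb, the blind forecast of 21.0 kcal/mol for the barrier in electronic energy above the separated molecules at ωB97M-V/def2-TZVP//B3LYP-D3(BJ)/def2-SVP in the gas phase lies 2.3 kcal/mol over the calculated value. And the energy of the whole step? The blind forecast of -39.0 kcal/mol for the reaction energy in electronic energy between the separate, relaxed molecules of the two sides at ωB97M-V/def2-TZVP//B3LYP-D3(BJ)/def2-SVP in the gas phase lies 9.0 kcal/mol over the calculated value.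

From where else can you count? The two partners form a complex on their approach, and from that starting point you get a barrier of 20.7 kcal/mol in electronic energy above the complex of the two partners at ωB97M-V/def2-TZVP//B3LYP-D3(BJ)/def2-SVP in the gas phase. At the geometry's own level the two zeros can be set apart as well: counted from the complex of the two partners the barrier in electronic energy at B3LYP-D3(BJ)/def2-SVP in the gas phase is 3.2 kcal/mol higher than counted from the separated molecules. One caution: in a basis of this size each partner borrows the other's basis functions once the two are close, which lowers the complex and the transition state by a few kcal/mol against the separated molecules (basis-set superposition).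

Which numbers do you get when you keep the geometries and exchange the level? Side by side, the barrier in electronic energy above the separated molecules in the gas phase, always with the saddle point and the minima on both sides as optimised at B3LYP-D3(BJ)/def2-SVP, comes to 12.6 kcal/mol at B3LYP-D3(BJ)/def2-SVP, 15.7 kcal/mol at B3LYP-D3(BJ)/def2-TZVP, 15.2 kcal/mol at M06-2X/6-311+G(d,p), 17.6 kcal/mol at ωB97X-D/6-311+G(d,p) and 18.7 kcal/mol at ωB97M-V/def2-TZVP.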